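Start with what you can read off the drawing, the groups on and beside the reacting atoms: `CCC(=O)[N-:5][N+:9](C)=[CH2:4].FC(F)(F)OC[C:8]#[CH:1]>>CCC(=O)[N:5]1[N:9](C)[CH2:4][CH:1]=[C:8]1COC(F)(F)F`. As drawn, from left to right, this step is a 1,3-dipolar cycloaddition of an azomethine imine to an alkyne. Take the left-hand molecule. What do you see at N5? It carries the formal negative charge and a propanoyl group, bonded through that group's carbonyl carbon. N5 is bonded to N9, and N9 carries the formal positive charge, a methyl group and a double bond to C4. And C4? It is a methylene end, with two hydrogens on it. Now the right-hand molecule, a terminal alkyne. C1 bears one hydrogen. C8, its partner in the triple bond, bears a methylene group, and on that methylene sits a trifluoromethoxy group. Which atoms are joined? Two new bonds form, each linking one molecule to the other: C4-C1, to the hydrogen-bearing alkyne carbon, and N5-C8, to the carbon with the side chain. What happens to the bonds already there? C4-N9 drops to a single bond, and the triple bond C1-C8 becomes a double bond. The product has a new five-membered ring of N5, N9, C4, C1 and C8, and both nitrogens in it are neutral. B3LYP-D3(BJ)/def2-SVP, gas phase, for energies, geometries and harmonic frequencies alike; in this class two molecules meet at the saddle point, and both barriers count from the separated molecules. A barrier with zero-point energy is the electronic barrier plus the change in the energy that vibrations retain at absolute zero. This step's barrier is 4.2 kcal/mol in electronic energy and 5.4 kcal/mol with zero-point energy: a correction of +1.2 kcal/mol. The class is counted over 392 steps: their median correction is +1.0 kcal/mol, and four in five of them fall between +0.7 kcal/mol and +1.4 kcal/mol; the step told here lies inside that range. Add 1.0 kcal/mol to a further step's electronic barrier to estimate its barrier with zero-point energy; of the class's counted steps at least four in five lay within the margin, 0.4 kcal/mol. Here: 5.2 kcal/mol by the sum, 5.4 kcal/mol by the calculation: 0.2 kcal/mol apart, inside the margin.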